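Nothing about this step deserves belief until it has been checked, so what do the drawn structures settle by themselves? Here is the reaction: `C[C:9](=[O:2])[C@@H:1](C)[C:3]#N>>C/[C:9]([O:2][C:3]#N)=[CH:1]\C`

In the reactant, C1 carries four different neighbours: a hydrogen, a methyl group, the cyano group through its carbon C3, and C9. C9 is the carbonyl carbon, double-bonded to O2 and bearing a methyl group of its own. The cyano group and the carbonyl group are therefore attached to the same carbon, with C1 as the link between them.

On the other side of the arrow, the cyano group stands on O2, and C3 still holds its nitrogen by a triple bond. C9 keeps its methyl group and its link to O2. C1 keeps its hydrogen and its methyl group, and C1 is no longer a stereocentre as drawn.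

The bookkeeping can be done from the drawings alone. C3-O2 forms. C1-C3 breaks. C1-C9 rises to a double bond, and C9-O2 drops to a single bond. So the cyano group has moved from carbon to oxygen. At the transition state the reacting atoms form a ring of four atoms: C1, C9, O2 and C3.

The drawings stop there. What has to be known next? How high is the climb between the two ends? Where on the path does the transition state stand? Is there any minimum between the two ends? And how does the far end of the path compare in energy with the start?

Any number here needs its terms fixed. Unless something else is named, an energy here is an electronic energy at B3LYP-D3(BJ)/def2-SVP in the gas phase, and a barrier is counted from the minimum at the reactant end of the path. The charges are IAO charges and the bond orders are of Wiberg's kind, in the IAO basis.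

C3 is the atom that changes partners. The bonds to watch are C3-O2 and C1-C3. What are the distances from C3 to O2 and to C1 near the start of the stretch, and what energy goes with them? In the calculation, at 4% of the stretch of the path in which the bonds change the electronic energy at B3LYP-D3(BJ)/def2-SVP in the gas phase is 31.1 kcal/mol above the minimum at the reactant end of the path, with C3-O2 at 2.03 Å (bond order 0.09), C1-C3 at 1.56 Å (0.98).

One point on the climb gives the energy at that point alone. The sceptic's next demand is the top of the climb and its place on the path. For the place, the transition state lies at 60% of the stretch of the path in which the bonds change. Judged by how far the bond changes have come, the transition state is central.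

For the height, the saddle point comes out with a barrier in electronic energy above the minimum at the reactant end of the path at B3LYP-D3(BJ)/def2-SVP in the gas phase that comes to 81.1 kcal/mol, beside a barrier in electronic energy above the minimum at the reactant end of the path at ωB97M-V/def2-TZVP//B3LYP-D3(BJ)/def2-SVP in the gas phase that comes to 83.1 kcal/mol.

Does a further minimum interrupt the way between the two ends? According to the calculation, the path runs in one stage.

The same two bonds now need a second look, on the far side of the saddle point. What lengths and bond orders stand there? On that side, at 75% of the stretch of the path in which the bonds change the electronic energy at B3LYP-D3(BJ)/def2-SVP in the gas phase is 75.1 kcal/mol above the minimum at the reactant end of the path, with C3-O2 at 1.40 Å (bond order 0.96), C1-C3 at 1.99 Å (0.27). At 75% of that stretch the path is not yet at its end: the energy there lies 52.0 kcal/mol above the minimum at the product end of the path. Computed for the step as a whole is a reaction energy in electronic energy between the minima at the two ends of the path at B3LYP-D3(BJ)/def2-SVP in the gas phase that comes to 23.1 kcal/mol.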